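`CO[C:1]1=[CH:5][C@@H:9](c2ccncc2)[C:7]1=O`

A: The methoxy group sits on C1, the ketone oxygen on C7 and a single hydrogen on C5, while C9 bears a hydrogen and the group that varies, as in `CO[C:1]1=[CH:5][C@@H:9](c2ccncc2)[C:7]1=O`.

B: And the ring those atoms make?

A: Each reactant is drawn as a four-membered ring with one double bond and one ketone.

B: Which bonds must change?

A: C7-C9 breaks, and the ring is gone. C7-C1 rises to a double bond, C5-C9 rises to a double bond and C1-C5 drops to a single bond. The whole step is `CO[C:1]1=[CH:5][C@@H:9](c2ccncc2)[C:7]1=O>>CO[C:1](/[CH:5]=[CH:9]\c1ccncc1)=[C:7]=O`, with the open chain `COC(=C=O)/C=C\c1ccncc1` as its product.

B: So the group that varies stands directly on one end of the breaking bond?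

A: Yes, on C9 in all five. I would sort the groups into three kinds by the atom bound to C9. In the 4-pyridyl member and the 3-pyridyl member, `CO[C:1]1=[CH:5][C@H:9](c2cccnc2)[C:7]1=O`, that atom is a carbon of a pyridine ring. The ring nitrogen stands opposite the attachment point in the first, and one ring carbon lies between them in the second. In the acetoxy member, `CO[C:1]1=[CH:5][C@H:9](OC(C)=O)[C:7]1=O`, it is an oxygen that carries an acetyl group. In the remaining two it is a saturated carbon. The (trimethylsilyl)methyl member, `CO[C:1]1=[CH:5][C@H:9](C[Si](C)(C)C)[C:7]1=O`, has a methylene linking C9 to silicon, and silicon bears three methyl groups. The dimethoxymethyl member, `COC1=C[C@@H](C(OC)OC)C1=O`, has a carbon with two methoxy groups and one hydrogen.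

B: What would one expect from the drawings alone?

A: The forecaster reasoned that the group would turn inward toward the ketene end. It reasoned that a group able to take electron density from the breaking bond would favour that turn. The forecaster expected that both pyridyl members would have the lowest barriers. It argued that the 4-pyridyl ring should accept better than the 3-pyridyl ring. It thought that the carbon-oxygen bonds of the dimethoxymethyl group would accept less well than either pyridyl ring. It judged that the (trimethylsilyl)methyl group would have no acceptor orbital to offer and would stand above the dimethoxymethyl member. The forecaster expected that the acetoxy member would have the highest barrier of all because oxygen lone pairs would be forced toward the ketene end.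

B: From where are the barriers counted?

A: Barriers are counted from the minimum at the reactant end of the path; unless something else is named they are given in electronic energy, in the gas phase, at ωB97M-V/def2-TZVP//B3LYP-D3(BJ)/def2-SVP.

B: And the five barriers themselves?

A: The blind forecast that the barriers would rise in the order the 4-pyridyl member, the 3-pyridyl member, the dimethoxymethyl member, the (trimethylsilyl)methyl member and the acetoxy member holds: in rising order of the barrier in electronic energy above the minimum at the reactant end of the path at ωB97M-V/def2-TZVP//B3LYP-D3(BJ)/def2-SVP in the gas phase: the 4-pyridyl member, 33.2 kcal/mol; the 3-pyridyl member, 34.3 kcal/mol; the dimethoxymethyl member, 36.2 kcal/mol; the (trimethylsilyl)methyl member, 38.4 kcal/mol; the acetoxy member, 42.0 kcal/mol.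

B: What spread is that across the group?

A: That makes a range of 8.8 kcal/mol between the lowest and the highest value of the barrier in electronic energy above the minimum at the reactant end of the path at ωB97M-V/def2-TZVP//B3LYP-D3(BJ)/def2-SVP in the gas phase in the series.

B: Now the reaction energies.

A: In rising order of the reaction energy in electronic energy between the minima at the two ends of the path at ωB97M-V/def2-TZVP//B3LYP-D3(BJ)/def2-SVP in the gas phase: the acetoxy member, 10.5 kcal/mol; the dimethoxymethyl member, 11.6 kcal/mol, and the (trimethylsilyl)methyl member, 12.3 kcal/mol, about the same; the 4-pyridyl member, 14.2 kcal/mol, and the 3-pyridyl member, 14.4 kcal/mol, about the same.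

B: Does the reaction energy go along with the barrier here?

A: Among the five members, in every pair that differs in both, the lower barrier in electronic energy above the minimum at the reactant end of the path at ωB97M-V/def2-TZVP//B3LYP-D3(BJ)/def2-SVP in the gas phase goes with the higher reaction energy between the minima at the two ends of the path; in two further pairs the barrier differs though the reaction energy does not.

B: Now the transition states. What kind of charges will you use there?

A: The bond orders are of Wiberg's kind, in the IAO basis and the charges are IAO charges, at B3LYP-D3(BJ)/def2-SVP. The transition state is late in all five members.

B: How long is the breaking bond at that point?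

A: The optimised structures have C7-C9 at 2.24 Å at the transition state of the 4-pyridyl member, C7-C9 at 2.23 Å at the transition state of the acetoxy member and C7-C9 at 2.23 Å at the transition state of the 3-pyridyl member. The other two have C7-C9 at 2.22 Å at the transition state of the (trimethylsilyl)methyl member and C7-C9 at 2.27 Å at the transition state of the dimethoxymethyl member.

B: And the ketone carbon at those same points?

A: The calculation finds a charge of 0.35 e on C7 at the transition state of the 4-pyridyl member, a charge of 0.35 e on C7 at the transition state of the dimethoxymethyl member and a charge of 0.34 e on C7 at the transition state of the 3-pyridyl member. The other two carry a charge of 0.32 e on C7 at the transition state of the acetoxy member and a charge of 0.30 e on C7 at the transition state of the (trimethylsilyl)methyl member.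

B: Does the charge on C7 go along with the barrier here?

A: Among the five members, in every pair that differs in both, the lower barrier in electronic energy above the minimum at the reactant end of the path at ωB97M-V/def2-TZVP//B3LYP-D3(BJ)/def2-SVP in the gas phase goes with the more positive charge on C7 at the transition state; in five further pairs the barrier differs though that charge does not.

B: Now the other end of the breaking bond, the carbon with the varied group.

A: In rising order of the charge on C9 at the transition state: the dimethoxymethyl member, -0.23 e; the 3-pyridyl member, -0.19 e, and the 4-pyridyl member, -0.19 e, about the same; the (trimethylsilyl)methyl member, -0.16 e; the acetoxy member, -0.01 e.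

B: Does the charge on C9 go along with the barrier here?

A: Among the five members, in seven of the nine pairs that differ in both, the lower barrier in electronic energy above the minimum at the reactant end of the path at ωB97M-V/def2-TZVP//B3LYP-D3(BJ)/def2-SVP in the gas phase goes with the more negative charge on C9 at the transition state, in the other two with the less negative; in one further pair the barrier differs though that charge does not.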